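Let's begin with what the forecaster could see, and what not. It could see the structures, the bonds that change, the level, the medium and the question; it could see no number of the calculation. You get the same view of the reaction as drawn: `CCOC(=O)[C@@H]1C(=O)C=C(Nc2ccc(N3CC[N:9](CC)CC3)cc2)C[C@H]1c1ccccc1.CNC(=O)[CH2:7][Cl:8]>>CCOC(=O)[C@@H]1C(=O)C=C(Nc2ccc(N3CC[N+:9](CC)([CH2:7]C(=O)NC)CC3)cc2)C[C@H]1c1ccccc1.[Cl-:8]`

The step drawn here, read from left to right, is a displacement of halide from an alkyl halide by a tertiary amine.

Read the structures with me. N9 is the ring nitrogen that carries the ethyl group, in a six-membered ring with two nitrogens. C7 is the methylene carbon between the amide carbonyl and Cl8. N9-C7 forms and C7-Cl8 breaks. In the product, N9 carries a formal positive charge and Cl8 is a chloride ion.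

What would you reason from that? The forecaster reasoned that charge separation between two neutral partners would be the main penalty. It argued that the amide carbonyl should make C7 more electrophilic and lower the barrier. The amide hydrogen was expected to lean toward the departing chloride and hold it electrostatically. The forecaster thought the alkyl-substituted amine would be a much better donor than a small amine. Working against this, N9 should pay something for its three carbon substituents as it approached C7. That cost was expected to keep the forming bond somewhat longer than with a small amine. The carbon-chlorine bond should be stretched well beyond its normal length. The forming bond should remain well longer than its final length. From these points the forecaster guessed one figure for the barrier and one length for each changing bond.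

Now for the calculation.

Structures and energies are those of the neural network potential OrbMol v2, which imitates ωB97M-V/def2-TZVPD; only one starting conformer was followed.

For the energies, unless something else is named, an energy here is an electronic energy from OrbMol v2 in the gas phase and a barrier is counted from the complex of the two partners.

How high is the step? The calculation finds a barrier that comes to 30.4 kcal/mol. The blind forecast of 21.0 kcal/mol for the barrier proved 9.4 kcal/mol too low.

What does the saddle point look like? The bond orders are of Wiberg's kind from GFN2-xTB and the charges are GFN2-xTB charges, on the potential's geometries. The computed picture pairs N9-C7 with a bond order of 0.40 at the transition state with C7-Cl8 with a bond order of 0.46. The three reacting atoms span an angle N9-C7-Cl8 of 167° at the transition state.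

Take C7-Cl8, the bond that breaks. The optimised structures give a C7-Cl8 distance of 1.79 Å at the reactant end of the path and a C7-Cl8 distance of 2.36 Å at the transition state. The forecast of 2.40 Å for C7-Cl8 proved 0.04 Å too long, which counts as a hit.

And N9-C7, the bond that forms? Here you have an N9-C7 distance of 1.51 Å at the product end of the path and an N9-C7 distance of 1.99 Å at the transition state. The forecast of 2.02 Å for N9-C7 proved 0.03 Å too long, which counts as a hit.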